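In the reaction `CCC(=O)[C:4]1=[C:9](C(=O)OC)[C@H:3]2O[C@@H:8]1[CH:6]=[CH:7]2>>CCC(=O)[C:4]#[C:9]C(=O)OC.o1[cH:3][cH:7][cH:6][cH:8]1`, a propanoyl group sits on C4 and a methyl ester group on C9, each attached through its carbonyl carbon. The step drawn here, read from left to right, is a retro-Diels-Alder loss of an alkyne from a 7-oxanorbornadiene to a furan. C4 and C9 are the two carbons of the substituted double bond of the reactant, and neither bears a hydrogen. The propanoyl group is a ketone carbonyl with an ethyl group on it, and the ester carbonyl carries a methoxy group. C4 is bonded to the bridgehead carbon C8, and C9 to the bridgehead carbon C3. Each bridgehead bears one hydrogen and the bridging oxygen, a one-atom link between C3 and C8. The other double bond of the bicyclic skeleton, C6-C7, carries no substituent: C6 and C7 each bear one hydrogen, C6 is bonded to C8, and C7 to C3. The carbon atoms C3, C9, C4, C8, C6 and C7 form a six-membered ring. The oxygen bridge divides it into two five-membered rings, one through C4 and C9 and the other through C6 and C7, and both hold the oxygen, C3 and C8. Two bonds break, C3-C9 and C8-C4, and they are the bonds that tie the substituted two-carbon unit to the bridgeheads. C4-C9 rises to a triple bond. C3-C7 rises to a double bond, C6-C8 rises to a double bond, and C7-C6 drops to a single bond. The products are a linear alkyne, with the propanoyl group on C4 and the methyl ester group on C9 at the ends of the new triple bond, and furan, a newly aromatic five-membered ring in which the oxygen joins C3 and C8 and each of the four ring carbons bears one hydrogen. Both barriers count from the reactant at its lowest located minimum, at B3LYP-D3(BJ)/def2-SVP, with geometries and harmonic frequencies of that level, as an ideal gas at 298.15 K and 1 atm; in this class one molecule passes through the saddle point. The Gibbs free energy of activation is the electronic barrier plus the changes in zero-point energy and thermal enthalpy, plus the entropy term, which is minus the temperature times the change in entropy. A correction of -3.5 kcal/mol leads from 34.7 kcal/mol in electronic energy to 31.2 kcal/mol in free energy. By itself the entropy term is -1.9 kcal/mol: on one molecule's way to the saddle point, translation and nearly all rotation stay as they were. Over 196 counted reactions of the class: a median of -3.8 kcal/mol, -4.4 kcal/mol to -3.0 kcal/mol for four in five; here it lies inside that range. What to try on a further reaction of the class: take off 3.8 kcal/mol, allow a margin of 0.8 kcal/mol; at least four cases in five stayed inside that. What the median correction gives here, 30.9 kcal/mol, misses the computed 31.2 kcal/mol by 0.3 kcal/mol: inside the margin.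

How often such an estimate holds was counted on some computed cases of the class; for further cases it may hold less often.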